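The forecaster saw the drawn structures, the bonds that change, the level, the medium and what was asked; it saw no number of the calculation. The reaction as drawn is `CC(C)[C@@H]1CC[C@H]([C:3]([O-:2])=O)[C@@]12C[C@@H](C(=CC2)C)OC(C)=O.C=C[CH2:1][Br:5]>>[C@@]12([C@@H]([C:3]([O:2][CH2:1]C=C)=O)CC[C@H]1C(C)C)C[C@H](OC(C)=O)C(=CC2)C.[Br-:5]`. As drawn, the step is a halide displacement at carbon by a carboxylate. On the left, the substrate carries its carboxylate group, made up of C3 and O2, on a five-membered ring, and the allyl bromide bears Br5 on the methylene carbon C1. On the right, O2 is bonded to C1 in an ester and Br5 stands as bromide. Two bonds are redrawn: O2-C1 forms and C1-Br5 breaks.

The forecaster reasoned that O2 would attack C1 from the back and expel bromide. It expected a clearly exothermic step, since a bare carboxylate with concentrated charge would give way to a neutral ester and a diffuse bromide ion. That driving force should give a fairly early transition state. The C1-Br5 bond should be stretched clearly beyond its normal length, but it should stop short of a late, product-like structure. The O2-C1 bond should remain much longer than in a finished ester. The forecaster thought that overlap of the vinyl pi system with the p-like orbital at C1 would stabilise the transition state, and it expected a barrier below that of a simple primary bromide. It judged that the skeleton of the substrate would not seriously obstruct the attack. The forecaster reasoned that a delocalised, moderately nucleophilic carboxylate would still face a real central barrier, and it argued that favourable contacts given up on reaching a collinear arrangement would add to that barrier.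

Both energies and geometries were computed with OrbMol v2, a neural network potential. Gas-phase free energy (298 K and 1 atm, low modes after Grimme) is meant, measured from the complex of the two partners, unless noted. The calculation returns a barrier of 12.9 kcal/mol. The blind guess of 11.0 kcal/mol for the barrier lies 1.9 kcal/mol under the calculated value. The path started from one initial conformer.

The charges and the Wiberg bond orders were computed with GFN2-xTB. The bonds in question show an O2-C1 bond order of 0.28 in the transition structure, a C1-Br5 bond order of 0.49 and a C3-O2 bond order of 1.40. Distances come next. The reactant has C1-Br5 at 1.99 Å at the reactant end of the path, against C1-Br5 at 2.45 Å at the saddle. The guess of 2.36 Å for C1-Br5 is 0.09 Å shorter than the calculated value. On the oxygen side, the product has O2-C1 at 1.43 Å at the product end of the path, against O2-C1 at 2.09 Å at the saddle point. The guess of 2.03 Å for O2-C1 is 0.06 Å shorter than the calculated value. The potential imitates ωB97M-V in def2-TZVPD.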